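The bonds to account for in `C[Si](C)(C)C[CH2:5][C:4][N:7](C)C>>C[Si](C)(C)C/[CH:5]=[CH:4]/[N:7](C)C` are H5-C5, which breaks, and H5-C4, which forms. C4 carries N7 with its two methyl groups and is bonded to C5; C5 holds H5, a second hydrogen and the methylene that bears the trimethylsilyl group. With H5 moved across, C5-C4 rises to a double bond. The step drawn here, read from left to right, is a 1,2-shift of hydrogen in a singlet carbene.

A sceptic who hears "the barrier" of this step asks what exactly is being quoted. Which kind of energy is meant? Counted from which structure? At which level, and in which medium? How far does the number move when each of these changes? Every answer below belongs to one and the same saddle point.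

A starting convention comes first. Unless something else is named, an energy here is an electronic energy at ωB97M-V/def2-TZVP on geometries from B3LYP-D3(BJ)/def2-SVP in the gas phase, and a barrier is counted from the reactant at its lowest located minimum. On those terms, the calculation finds a 30.1 kcal/mol barrier in electronic energy above the reactant at its lowest located minimum at ωB97M-V/def2-TZVP//B3LYP-D3(BJ)/def2-SVP in the gas phase.

That figure is bare electronic energy, and the vibrations of the molecule have yet to be counted. With zero-point energy included, the saddle point has a 26.9 kcal/mol barrier in electronic energy with zero-point energy above the reactant at its lowest located minimum at ωB97M-V/def2-TZVP//B3LYP-D3(BJ)/def2-SVP in the gas phase. Enthalpy comes next, with a 26.9 kcal/mol barrier in enthalpy above the reactant at its lowest located minimum at ωB97M-V/def2-TZVP//B3LYP-D3(BJ)/def2-SVP in the gas phase. The free energy of activation is the difference in Gibbs energy between the saddle point and the reactant, and it is the quantity that enters a rate expression. For this step it appears as a 27.2 kcal/mol barrier in free energy (harmonic, 1 atm) above the reactant at its lowest located minimum at ωB97M-V/def2-TZVP//B3LYP-D3(BJ)/def2-SVP in the gas phase. How much depends on the low modes? Their other treatment brings a 26.9 kcal/mol barrier in free energy (low modes after Grimme, 1 atm) above the reactant at its lowest located minimum at ωB97M-V/def2-TZVP//B3LYP-D3(BJ)/def2-SVP in the gas phase. And the standard state? A change of state brings a 27.2 kcal/mol barrier in free energy (harmonic, 1 M) above the reactant at its lowest located minimum at ωB97M-V/def2-TZVP//B3LYP-D3(BJ)/def2-SVP in the gas phase. With both changes made, the step has a 26.9 kcal/mol barrier in free energy (low modes after Grimme, 1 M) above the reactant at its lowest located minimum at ωB97M-V/def2-TZVP//B3LYP-D3(BJ)/def2-SVP in the gas phase.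

What do these comparisons look like at the level of the geometries? There, going from electronic energy to enthalpy at B3LYP-D3(BJ)/def2-SVP in the gas phase lowers the barrier, counted from the reactant at its lowest located minimum, by 3.2 kcal/mol. In the same setting, going from electronic energy to free energy (harmonic, 1 atm) at B3LYP-D3(BJ)/def2-SVP in the gas phase lowers the barrier, counted from the reactant at its lowest located minimum, by 2.9 kcal/mol.

How much hangs on the functional? With the saddle point and the minima on both sides kept as optimised at B3LYP-D3(BJ)/def2-SVP, the barrier in electronic energy above the reactant at its lowest located minimum in the gas phase comes to 28.2 kcal/mol at B3LYP-D3(BJ)/def2-SVP, 29.7 kcal/mol at M06-2X/def2-TZVP, 27.6 kcal/mol at PBE0-D3(BJ)/def2-TZVP, 30.1 kcal/mol at ωB97X-D/def2-TZVP and 30.1 kcal/mol at ωB97M-V/def2-TZVP. Each one can be set against the level of the geometries in turn. First, in electronic energy in the gas phase, the change from B3LYP-D3(BJ)/def2-SVP to M06-2X/def2-TZVP//B3LYP-D3(BJ)/def2-SVP raises the barrier, counted from the reactant at its lowest located minimum, by 1.5 kcal/mol. Next, in electronic energy in the gas phase, the change from B3LYP-D3(BJ)/def2-SVP to PBE0-D3(BJ)/def2-TZVP//B3LYP-D3(BJ)/def2-SVP moves the barrier, counted from the reactant at its lowest located minimum, by 0.6 kcal/mol, which counts as about the same. Last, in electronic energy in the gas phase, the change from B3LYP-D3(BJ)/def2-SVP to ωB97X-D/def2-TZVP//B3LYP-D3(BJ)/def2-SVP raises the barrier, counted from the reactant at its lowest located minimum, by 1.9 kcal/mol.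

What does a surrounding continuum do to the barrier? Going from the gas phase to a conductor-like polarizable continuum model of toluene at B3LYP-D3(BJ)/def2-SVP, in electronic energy, raises the barrier, counted from the reactant at its lowest located minimum, by 1.2 kcal/mol. With the other model of that solvent, going from the gas phase to the SMD (solvation model based on density) continuum model of toluene at B3LYP-D3(BJ)/def2-SVP, in electronic energy, moves the barrier, counted from the reactant at its lowest located minimum, by 1.0 kcal/mol, which counts as about the same. For the second solvent, going from the gas phase to a conductor-like polarizable continuum model of acetonitrile at B3LYP-D3(BJ)/def2-SVP, in electronic energy, raises the barrier, counted from the reactant at its lowest located minimum, by 2.2 kcal/mol. With its other model, going from the gas phase to the SMD (solvation model based on density) continuum model of acetonitrile at B3LYP-D3(BJ)/def2-SVP, in electronic energy, raises the barrier, counted from the reactant at its lowest located minimum, by 2.6 kcal/mol.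

One question remains: where does the step lead? The step has a reaction energy in electronic energy between the minima at the two ends of the path at B3LYP-D3(BJ)/def2-SVP in the gas phase that comes to -33.3 kcal/mol. It also has a reaction energy in electronic energy between the minima at the two ends of the path at ωB97M-V/def2-TZVP//B3LYP-D3(BJ)/def2-SVP in the gas phase that comes to -29.8 kcal/mol.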